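I start with what the forecaster could see: the structures and the bonds that change. It could see no calculated number, and neither energy nor length was open to it. I write the reaction down: `O=C(c1c[nH][c:2]([O-:1])n1)c1ccc(cc1)OC.C=C[CH2:3][Br:4]>>c1(ccc(OC)cc1)C(c1n[c:2]([nH]c1)[O:1][CH2:3]C=C)=O.[Br-:4]`

What happens here is a displacement of halide from an alkyl halide by an aryloxide.

I read the drawing. O1 carries the formal negative charge and is bonded to C2 of the five-membered ring. C3 is the methylene carbon of the allyl bromide, and it is bonded to Br4. O1-C3 forms. C3-Br4 breaks. I commit to that reading.

The forecaster reasoned that O1 would attack C3 from the rear as bromide left. It thought this oxyanion would be softer and less basic than a bare, localised alkoxide. It took the charge on O1 to be spread over the ring nitrogens and C2, but it mistook the sites, since resonance spreads the charge to the nitrogen without a hydrogen and to that ring's CH carbon. The aroyl carbonyl should withdraw further density, and the methoxy group should offset this slightly. That delocalisation should raise the barrier, since charge would have to be gathered back onto O1 as it bonded. The neighbouring pi bond of the allyl group should stabilise the transition state, and bromide should be a good leaving group. The forecaster concluded that these effects would balance. It expected the stabilised oxyanion to give up its charge to bromide, which should also hold charge well. It expected C3-Br4 to be stretched at the transition state. It expected O1-C3 to stay longer than a normal ether bond.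

Now I turn to the calculation. The source of both energies and geometries is a neural network potential, OrbMol v2. From here on, energies are gas-phase electronic energy, counted from the complex of both partners, where nothing else is named.

How high is the step? The computation shows a 13.7 kcal/mol barrier. The blind guess of 14.0 kcal/mol for the barrier came out 0.3 kcal/mol too high. One initial conformer lies behind the barrier.

Next, the bonds. Wiberg bond orders and charges come from GFN2-xTB. At the saddle point I read O1-C3 with a bond order of 0.28 in the transition structure, C3-Br4 with a bond order of 0.49 and C2-O1 with a bond order of 1.35.

I take the breaking bond now. In the reactant I find C3-Br4 of length 1.98 Å in the path's first minimum. The saddle point has a C3-Br4 distance of 2.47 Å in the transition state. The forecast of 2.33 Å for C3-Br4 was 0.14 Å too short.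

I take the forming bond now. In the product I find O1-C3 at 1.46 Å at the end of the path. The saddle point has O1-C3 at 2.08 Å in the transition state. The guess of 2.02 Å for O1-C3 proved 0.06 Å too short. The potential mimics ωB97M-V in def2-TZVPD.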